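`CC(=O)[C:7](C)=[N+:8]=[N-:3].C[C:2]#[C:6]c1ccccn1`

The ring where everything happens has five atoms: C7, N8 and N3 from `CC(=O)[C:7](C)=[N+:8]=[N-:3]`, then C2 and C6 from the triple bond of `C[C:2]#[C:6]c1ccccn1`. Quick inventory of the drawn molecules. C7 carries a methyl group and an acetyl group, C2 carries a methyl group, and C6 carries the pyridine ring. The pyridine nitrogen stays outside the new ring. The chain has two ends, C7 and N3, and the triple bond has two carbons: two ways to pair them, and that is the fork.

Path 2 is `CC(=O)[C:7](C)=[N+:8]=[N-:3].C[C:2]#[C:6]c1ccccn1>>CC(=O)[C@:7]1(C)[N:8]=[N:3][C:2](C)=[C:6]1c1ccccn1`. Here C7-C6 and N3-C2 form. In the product the pyridine ring stands on the ring carbon bonded to C7, and the methyl group of C2 stands on the ring carbon bonded to N3.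

Path 1 is `CC(=O)[C:7](C)=[N+:8]=[N-:3].C[C:2]#[C:6]c1ccccn1>>CC(=O)[C@@:7]1(C)[N:8]=[N:3][C:6](c2ccccn2)=[C:2]1C`. Here C7-C2 and N3-C6 form. The drawing swaps the two substituents: the methyl-bearing carbon is now bonded to C7, and the pyridine-bearing carbon is bonded to N3.

Common to both drawings: C7-N8 drops to a single bond, C2-C6 drops to a double bond, and C7 ends up as a ring carbon with four different neighbours. So the two paths share their ring atoms and differ only in the pairing. Both transition states also have the s-trans shape, with the oxygen of the carbonyl group on the side of its bond to C7 away from the double bond C7-N8.

A convention for everything below: bond orders are Wiberg bond orders in the IAO basis and charges are IAO charges, at B3LYP-D3(BJ)/def2-SVP.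

Open questions for later me. How far have the new bonds come at each transition state? How high is each barrier, counted from the same zero? Where do the charges on the ring atoms differ between the two transition states?

Take path 2 at its transition state: C7-C6 has made 26% of its change in bond order at the transition state of path 2, and N3-C2 has made 30% of its change in bond order. How do its two new bonds stand against each other? N3-C2 and C7-C6 are about equally far along at the transition state of path 2. Now the other pairing, on path 1: C7-C2 has made 33% of its change in bond order at the transition state of path 1, and N3-C6 has made 25% of its change in bond order. And where on the way from reactants to product do these saddle points sit? In the calculation, the transition state is early in both paths.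

Now the heights, with the second convention: the level is ωB97M-V/def2-TZVP//B3LYP-D3(BJ)/def2-SVP in the gas phase, the energies are given in electronic energy and a barrier is counted from the separated molecules, unless something else is named. Setting the two paths side by side, the barrier in electronic energy above the separated molecules at ωB97M-V/def2-TZVP//B3LYP-D3(BJ)/def2-SVP in the gas phase on path 2, 16.3 kcal/mol, and that on path 1, 16.7 kcal/mol, are about the same. As a gap, the barrier in electronic energy above the separated molecules at ωB97M-V/def2-TZVP//B3LYP-D3(BJ)/def2-SVP in the gas phase of path 1 and that of path 2 lie 0.4 kcal/mol apart, which counts as about the same. Which path goes down in these notes? Path 2 and path 1 lie too close to name a winner.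

Past the saddle points, the two ring products: the reaction energy in electronic energy between the separate, relaxed molecules of the two sides at ωB97M-V/def2-TZVP//B3LYP-D3(BJ)/def2-SVP in the gas phase on path 2, -52.4 kcal/mol, and that on path 1, -53.3 kcal/mol, are about the same.

What separates the two transition states, atom by atom? Start at the carbon end of the chain, where the charge on C7 at the transition state of path 2, 0.01 e, and that at the transition state of path 1, -0.01 e, are about the same. At the other end of the chain, N3 meets a different carbon on each path, and the charge on N3 at the transition state of path 2, -0.09 e, is more negative than that at the transition state of path 1, -0.06 e. The two carbons of the former triple bond come as separate values. Path 2 has C6 with a charge of -0.09 e at the transition state of path 2 and C2 with a charge of -0.03 e. Path 1 has C6 with a charge of -0.08 e at the transition state of path 1 and C2 with a charge of -0.04 e.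

For comparison, path 2 shows a barrier of 12.2 kcal/mol in electronic energy above the separated molecules at B3LYP-D3(BJ)/def2-SVP in the gas phase on path 2. Then path 1 shows a barrier of 13.2 kcal/mol in electronic energy above the separated molecules at B3LYP-D3(BJ)/def2-SVP in the gas phase on path 1.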